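How far along its path does the saddle point of this step lie, and where does that stand among the steps of its class?

Begin at the reactant end of the path, before any bond has started to change. The step as drawn is `COC(=O)c1ccc[c:1]([N:7]=[N+:5]=[N-:8])[n:4]1>>COC(=O)c1ccc[c:1]2[n:7][n:5][n:8][n:4]12`. As drawn, from left to right, this step is an azide-tetrazole ring closure.

Take the left side atom by atom. The reactant is a pyridine: a six-membered ring of five carbons and one nitrogen, and that nitrogen is N4. C1 is the ring carbon directly bonded to N4, and it carries the azide group. That group is an open chain of three nitrogens. N7 is bonded to C1, N5 stands in the middle with a formal plus charge, and N8 is the free end of the chain with a formal minus charge. The chain is drawn with double bonds throughout.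

Now look at the other neighbour of N4. It is a second ring carbon, and it carries the methyl ester group. So N4 stands between two substituted carbons, with the azide group on one side and the ester group on the other. N4 itself carries no hydrogen and no group of its own. The three remaining ring carbons each carry a hydrogen.

Next, trace the chain outward from C1: N7, then N5, then N8. N4 is bonded to C1 and N8 is the end of the chain, so a bond between N8 and N4 closes a ring. That is the one new bond of the step: N4-N8 forms, and no bond breaks as drawn.

Now read the right side. The product has a five-membered ring of one carbon and four nitrogens, fused to the six-membered ring. C1 and N4 belong to both rings. C1-N7, drawn single in the reactant, is a ring bond in the product. N5-N8, drawn double in the reactant, is a ring bond there as well. The product is drawn with no formal charges. The methyl ester group stands on the same ring carbon on both sides of the arrow, and none of its bonds is among those that change.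

A bond's progress is the share made of its change in Wiberg bond order from end to end of the path; the energies, electronic, in the gas phase, at B3LYP-D3(BJ)/def2-SVP, count from the minimum at the reactant end of the path. The step has a barrier of 20.9 kcal/mol and a reaction energy of +4.6 kcal/mol. The saddle point in numbers: N4-N8 1.96 Å (bond order 0.47). 38%: so far the forming bond has come at the saddle point; over 382 steps of the class, computed alike, the median is 36%, and the middle eight tenths run from 23% to 39%: this step lies at the upper edge of that span, within a point of its end. Up to a reaction energy of +0.9 kcal/mol, their median, these steps make up the half with the lower reaction energies, with saddle points at a median of 25%; the other half at 38%: in this class the bonds have come less far at the saddle points of the steps with the lower reaction energies; this step is of the half with the higher reaction energies. From class to class: of the 87 classes computed alike, the third whose median reaction energies are the most downhill (-107.9 kcal/mol to -31.5 kcal/mol) has its classes' saddle points at a median of 27%, the middle third 39%, the third at the uphill end (-9.5 kcal/mol to +39.7 kcal/mol) 51%; this step's class, at +0.9 kcal/mol, is of the last third; for related steps textbooks know this direction, the more downhill the earlier the saddle point, as the Hammond postulate. Within 13 points of the median of this step's class: there lie eight of ten or more of its steps, and so much a next step of the class has to allow for; less far the lower that next step's reaction energy. At the more reliable ωB97M-V/def2-TZVP the median reaction energy for this step's class would be about -5 kcal/mol in place of +0.9 kcal/mol, so over half of the steps counted for it are downhill, not uphill.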